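`COC(=O)[C:1]1=[C:10](C(F)F)[O:5][C:6](=[O:3])[C:4]1=[O:7]`

Two bonds have to break here, O5-C6 and C6-C4, and the drawing asks for no new bond between atoms that were apart: `COC(=O)[C:1]1=[C:10](C(F)F)[O:5][C:6](=[O:3])[C:4]1=[O:7]>>COC(=O)[C:1]([C:10](C(F)F)=[O:5])=[C:4]=[O:7].[C-:6]#[O+:3]`. The step drawn here, read from left to right, is a loss of carbon monoxide from a furan-2,3-dione to an alpha-oxoketene.

The reactant holds a ring of five atoms: C1, C10, O5, C6 and C4. C1 carries the ester group and C10 carries the difluoromethyl group, while C6 and C4 each hold a doubly bonded oxygen, O3 and O7 respectively. C6 lies between O5 and C4 in the ring, so cutting its two ring bonds releases C6 with O3 as carbon monoxide. C6-O3 is drawn double in the reactant and triple in the departing molecule.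

What remains of the ring is an open chain, and its drawn bonds have to be rearranged. O5-C10 rises to a double bond, so C10 becomes a ketone carbon bearing the difluoromethyl group. C4-C1 rises to a double bond, and C1-C10 drops to a single bond. C4 keeps O7 and now stands at the centre of the ketene unit, with the ester group still on C1.

The drawings fix the two ends of the step and nothing between them. Several questions therefore stay open. Do O5-C6 and C6-C4 change together or one after the other? Where on the path does the transition state lie? How high does it stand?

Two conventions apply to the discussion from here on. What follows is electronic energy at B3LYP-D3(BJ)/def2-SVP in the gas phase wherever nothing else is named, with each barrier counted from the minimum at the reactant end of the path. Further, by bond order is meant the Wiberg bond order in the IAO basis.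

The atoms to watch along the path are the two ring neighbours of C6. In the calculation, at 25% of the stretch of the path in which the bonds change the electronic energy at B3LYP-D3(BJ)/def2-SVP in the gas phase is 19.3 kcal/mol above the minimum at the reactant end of the path, with O5-C6 at 1.86 Å (bond order 0.44), C6-C4 at 1.76 Å (0.69).

The next matter is the position of the saddle point between the two ends of the path. The transition state comes at 47% of the stretch of the path in which the bonds change. Judged by how far the bond changes have come, the transition state is late.

Its height comes next. The calculation finds a 24.5 kcal/mol barrier in electronic energy above the minimum at the reactant end of the path at B3LYP-D3(BJ)/def2-SVP in the gas phase. Beside that figure stands a 24.1 kcal/mol barrier in electronic energy above the minimum at the reactant end of the path at ωB97M-V/def2-TZVP//B3LYP-D3(BJ)/def2-SVP in the gas phase.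

The question of sequence concerns the two ring bonds at C6. On this point, along the path O5-C6 changes before C6-C4. Placed on one scale, O5-C6 is half changed at 23% of the stretch of the path in which the bonds change, and C6-C4 is half changed at 43% of that stretch.

The same two distances at C6 are again the ones to read. On the computed path, at 98% of the stretch of the path in which the bonds change the electronic energy at B3LYP-D3(BJ)/def2-SVP in the gas phase is 19.1 kcal/mol above the minimum at the reactant end of the path, with O5-C6 at 2.50 Å (bond order 0.06), C6-C4 at 2.67 Å (0.05). The point at 98% of that stretch is not the path's end: its energy stands 6.7 kcal/mol above the minimum at the product end of the path. The calculation gives the step a reaction energy in electronic energy between the minima at the two ends of the path at B3LYP-D3(BJ)/def2-SVP in the gas phase that comes to 12.4 kcal/mol. B3LYP-D3(BJ)/def2-SVP puts this step's reaction energy too high: on the same geometries ωB97M-V/def2-TZVP gives +5.1 kcal/mol.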